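`C1CC1[NH2+:4][BH3-:7].C/[CH:3]=[N:9]/C`

How high is the barrier for this pair of molecules, and what does the transition state look like?

The forecaster thought of polarity at the first sight of H4 and H7 in this drawing: `C1CC1[NH2+:4][BH3-:7].C/[CH:3]=[N:9]/C>>C1CC1[NH:4][BH2:7].C[CH2:3][NH:9]C`. As drawn, from left to right, this step is a transfer of two hydrogens from an amine borane to an imine. Partner A is `[BH3-:7][NH2+:4]C1CC1`, which bears H4, N4, H7 and B7, and partner B is `C/[CH:3]=[N:9]/C`, which bears C3 and N9.

Let us read the drawing slowly. H4 stands on N4, H7 stands on B7, and N4 and B7 are joined. As drawn, N4 bears a formal positive charge and B7 a formal negative one. N4 also carries a cyclopropyl ring of three carbons. In the other molecule, C3 and N9 are joined by a double bond, and each of them carries a methyl group. On the right of the arrow, H4-N9 and H7-C3 have formed, H4-N4 and B7-H7 have broken, and C3-N9 has dropped to a single bond.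

The forecaster reasoned that the two hydrogens were of opposite polarity. It expected H7 to go as a hydride to C3, and it expected H4 to go as a proton to N9. It thought that both would travel in one cyclic arrangement around the two ends of the polarized double bond. The forecaster reasoned that the methyl groups on C3 and N9 would have roughly cancelling effects. The forecaster judged the barrier from what that cyclic passage should cost. The forecaster thought B7-H7 a weak bond, and it reasoned that boron would release the hydrogen readily. The forecaster argued that hydride transfer should lead, so it expected B7-H7 to be stretched at the transition state. It expected the proton transfer to lag, with H4-N9 still long and H4 still close to N4. The forecaster judged the transition state central overall, since one bond should be well advanced and the other only partly.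

Now let us see what the calculation gives, one bond at a time. Begin with the hydrogen on boron. Partner A starts with a B7-H7 distance of 1.23 Å at the reactant end of the path, and the optimised saddle point has a B7-H7 distance of 1.33 Å at the transition state. The forecast of 1.38 Å for B7-H7 is 0.05 Å longer than the calculated value and counts as a hit. The same saddle point has an H7-C3 distance of 1.59 Å, on the way to an H7-C3 distance of 1.12 Å at the product end of the path.

Now the other hydrogen. Partner A holds it with an H4-N4 distance of 1.05 Å at the reactant end of the path, and the saddle point has an H4-N4 distance of 1.28 Å at the transition state. The bond it is making ends up with an H4-N9 distance of 1.02 Å at the product end of the path, and the computed saddle point has an H4-N9 distance of 1.30 Å at the transition state. The forecast of 1.55 Å for H4-N9 is 0.25 Å longer than the calculated value.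

You asked how high the barrier is. Here we must fix the convention: what follows is electronic energy at B3LYP-D3(BJ)/def2-TZVP on geometries from B3LYP-D3(BJ)/def2-SVP in the gas phase wherever nothing else is named, with each barrier counted from the separated molecules. A first figure is a 7.4 kcal/mol barrier in electronic energy above the separated molecules at B3LYP-D3(BJ)/def2-SVP in the gas phase. The figure to carry away is an 11.7 kcal/mol barrier in electronic energy above the separated molecules at B3LYP-D3(BJ)/def2-TZVP//B3LYP-D3(BJ)/def2-SVP in the gas phase. The blind forecast of 22.0 kcal/mol for the barrier in electronic energy above the separated molecules at B3LYP-D3(BJ)/def2-TZVP//B3LYP-D3(BJ)/def2-SVP in the gas phase lies 10.3 kcal/mol over the calculated value. The step as a whole comes with a reaction energy of -24.9 kcal/mol in electronic energy between the separate, relaxed molecules of the two sides at B3LYP-D3(BJ)/def2-TZVP//B3LYP-D3(BJ)/def2-SVP in the gas phase.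

What is paid for at the saddle point? Bending each partner into its shape there has a price: the electronic distortion energy of partner B at B3LYP-D3(BJ)/def2-SVP in the gas phase, 9.6 kcal/mol, is smaller than that of partner A, 30.3 kcal/mol. Against that price stands an electronic interaction energy of -32.6 kcal/mol between the two distorted partners at the transition state at B3LYP-D3(BJ)/def2-SVP in the gas phase. And what do the frontier orbitals say? The gap from the HOMO of partner A to the LUMO of partner B at B3LYP-D3(BJ)/def2-SVP, 7.4 eV, and the gap from the HOMO of partner B to the LUMO of partner A at B3LYP-D3(BJ)/def2-SVP, 7.4 eV, are about the same.

Now comes your second question, the look of the transition state. By bond order is meant the Wiberg bond order in the IAO basis, by charge the IAO charge, at B3LYP-D3(BJ)/def2-SVP. Partner A has a charge of -0.36 e on B7 at the reactant end of the path, and the saddle point has a charge of -0.25 e on B7 at the transition state. Partner B has a charge of -0.25 e on N9 at the reactant end of the path, and the saddle point has a charge of -0.34 e on N9 at the transition state. Across the whole structure, the calculation has a net charge of 0.01 e on partner A at the transition state and a net charge of -0.01 e on partner B at the transition state.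

Take the bonds to the two hydrogens in pairs: the bond order of H4-N9 at the transition state, 0.44, is larger than that of H7-C3, 0.28, and the bond order of H4-N4 at the transition state, 0.46, is smaller than that of B7-H7, 0.65. The heavy atoms carry a bond order of 1.48 for C3-N9 at the transition state and a bond order of 0.91 for B7-N4.

Now set each bond against its own start and end. H4-N9 has made 41% of its change in bond order, and H4-N4 has made 41% of its change in bond order. H4-N4 and H4-N9 are about equally far along at the transition state. Turn to H7: H7-C3 has made 31% of its change in bond order at the transition state, and B7-H7 has made 34% of its change in bond order. At the transition state, B7-H7 and H7-C3 are about equally far along. The forecaster's guess that hydride transfer would lead and proton transfer lag does not hold: by these bond orders, the proton H4 is further along than the hydride H7. On average the four forming and breaking bonds stand at 37% of their change in bond order at the transition state. The path has a single stage. The blind forecast that the transition state would be central does not hold: the transition state is early.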